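Start with the groups on the ring in `FC(F)[C:8]1=[CH:9][CH2:10][CH:7]=[CH:5][CH2:6]1>>FC(F)[c:8]1[cH:9][cH:10][cH:7][cH:5][cH:6]1.[H][H]`: one difluoromethyl group, two ring double bonds and two methylene carbons. As drawn, from left to right, this step is a loss of dihydrogen from a cyclohexa-1,4-diene to an arene.

As a synthetic chemist, I look at the substituent pattern around those methylene carbons. The ring of the reactant `FC(F)[C:8]1=[CH:9][CH2:10][CH:7]=[CH:5][CH2:6]1` holds six carbons. The difluoromethyl group stands on C8, and its own carbon bears two fluorines and one hydrogen. C8 is double-bonded to C9, and C5 is double-bonded to C7. The two methylene carbons are C6 and C10, and they lie opposite each other across the ring. C6 has C8, the carbon with the group, as one neighbour and C5 as the other. C10 has C9 and C7 as its neighbours, and each of those two carries one hydrogen.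

Each methylene carbon gives up one of its two hydrogens. The C6-H6 bond breaks, the H10-C10 bond breaks, and H10-H6 forms as a new bond between the two departing hydrogens. The difluoromethyl group keeps all its bonds. Inside the ring, C10-C9, C10-C7, C8-C6 and C6-C5 are single as drawn in the reactant, and each gains double-bond character. C9-C8 and C5-C7 are double as drawn, and each gives up double-bond character. What is new in the product is the benzene ring, in which C6 and C10 each bear one hydrogen, and beside it stands a free dihydrogen molecule.

The geometries come from B3LYP-D3(BJ)/def2-SVP; the barriers, electronic energies in the gas phase, count from the reactant at its lowest located minimum. Between B3LYP-D3(BJ)/def2-SVP and ωB97M-V/def2-TZVP this step's barrier moves by +3.1 kcal/mol: from 48.1 kcal/mol to 51.2 kcal/mol. That move has a median of +3.6 kcal/mol in its class (73 steps computed alike) and runs from +3.2 kcal/mol to +4.0 kcal/mol in eight of ten: this step lies under the lower end of that span. A next step of this class computed alike: its barrier at B3LYP-D3(BJ)/def2-SVP plus the class's median, give or take 0.4 kcal/mol, is what to expect at ωB97M-V/def2-TZVP: it held in eight of ten or more of these steps. This step's own sum, 51.7 kcal/mol, misses its barrier at ωB97M-V/def2-TZVP by 0.5 kcal/mol: more than the allowance.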